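How high is the barrier to this step, and what has to be known about its transition state before that number means anything?

The step as drawn is `CS(=O)(=O)[C-:2]([N+:1](C)=[CH2:3])[C:5](C)=[O:4]>>CS(=O)(=O)[C:2]1=[C:5](C)[O:4][CH2:3][N:1]1C`. The step drawn here, read from left to right, is a ring closure of an acyl azomethine ylide to a 4-oxazoline.

Start with what the drawing can tell. In the reactant, C2 bears the formal negative charge and is joined to three neighbours: the methylsulfonyl group, N1 and C5. N1 bears the formal positive charge, a methyl group and a double bond to C3, a methylene end. C5 bears a methyl group and a double bond to O4. The product is a five-membered ring of one oxygen, one nitrogen and three carbons. One bond forms, C3-O4, and none breaks as drawn. Around it, N1-C3 drops to a single bond, C5-O4 drops to a single bond, and C2-C5 rises to a double bond.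

The drawing gives neither a length nor a height, and a careful reader takes neither on trust. How long is C3-O4 at the saddle point? How far has its bond order come by then? Have the neighbouring bonds moved at all? Does charge shift at the two ends of the new bond?

Definitions come before any answer. By bond order is meant the Wiberg bond order in the IAO basis, by charge the IAO charge, at B3LYP-D3(BJ)/def2-SVP.

The point in question is a saddle, with a single imaginary frequency of 217i cm-1. The optimised structure has C3-O4 measuring 2.11 Å at the transition state, set against C3-O4 measuring 1.45 Å at the product end of the path. The new bond there has a C3-O4 bond order of 0.32 at the transition state. C3-O4 has covered 27% of the way to its product bond order.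

Now the neighbours. The same structure carries a C2-C5 bond order of 1.33, an N1-C3 bond order of 1.50 and a C5-O4 bond order of 1.49.

And the charges, each of which needs its partner from the reactant end to say anything? The methylene end shows -0.10 e on C3 at the reactant end of the path, beside -0.03 e on C3 at the transition state. The oxygen end shows -0.49 e on O4 at the reactant end of the path, beside -0.46 e on O4 at the transition state.

Where, then, does the saddle point lie between the two ends of the path? The transition state is early.

Only now does the opening question have its footing, and it needs one convention of its own. Unless something else is named, an energy here is a free energy (harmonic, 1 M) at ωB97M-V/def2-TZVP on geometries from B3LYP-D3(BJ)/def2-SVP in the gas phase and a barrier is counted from the minimum at the reactant end of the path. The calculation finds a barrier of 1.5 kcal/mol in free energy (harmonic, 1 M) above the minimum at the reactant end of the path at ωB97M-V/def2-TZVP//B3LYP-D3(BJ)/def2-SVP in the gas phase.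

One thing remains to be known: where does the step end? The path closes with a reaction energy of -15.8 kcal/mol in free energy (harmonic, 1 M) between the minima at the two ends of the path at ωB97M-V/def2-TZVP//B3LYP-D3(BJ)/def2-SVP in the gas phase.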